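`C[CH:8]([NH2:4])[CH:5](N)[CH:6]=O`

Notes to self, fragmentation of the diamino aldehyde. The ring in which the bonds change has four atoms at the saddle point: N4, C8, C5 and C6. Here is the step with its labels: `C[CH:8]([NH2:4])[CH:5](N)[CH:6]=O>>C/[CH:8]=[CH:5]/N.O=[CH:6][NH2:4]`.

Reading the reactant `C[CH:8]([NH2:4])[CH:5](N)[CH:6]=O` as drawn: C8 carries a methyl group and the amino nitrogen N4. Its neighbour C5 carries the other amino group and the aldehyde carbon C6. N4 and C6 are therefore two carbons apart along the chain, and joining them closes the four-atom loop.

What has to happen: N4-C6 forms. C5-C6 breaks. C8-N4 breaks. C5-C8 rises to a double bond. The amino group N4 thus leaves C8 and ends up on the aldehyde carbon, which gives `NC=O`. The rest of the chain, with its own amino group still on C5, is released as `C/C=C/N`.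

Questions I want answered. How high is the barrier for one step that breaks two bonds and makes one? How does that number differ when other levels are applied to the same optimised structures? And what is the reaction energy at each level?

Convention before any energies: what follows is electronic energy at B3LYP-D3(BJ)/def2-SVP in the gas phase wherever nothing else is named, with each barrier counted from the minimum at the reactant end of the path.

For the geometry's own level, the climb to the saddle point is a barrier in electronic energy above the minimum at the reactant end of the path at B3LYP-D3(BJ)/def2-SVP in the gas phase that comes to 53.8 kcal/mol. The two ends of the path are separated by a reaction energy of -13.4 kcal/mol in electronic energy between the minima at the two ends of the path at B3LYP-D3(BJ)/def2-SVP in the gas phase.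

Next, the level with the same name minus the dispersion term, as single points. The calculation finds a barrier in electronic energy above the minimum at the reactant end of the path at B3LYP/def2-SVP//B3LYP-D3(BJ)/def2-SVP in the gas phase that comes to 53.6 kcal/mol. As for the shift, set against B3LYP-D3(BJ)/def2-SVP, B3LYP/def2-SVP//B3LYP-D3(BJ)/def2-SVP moves the barrier, counted from the minimum at the reactant end of the path, by 0.1 kcal/mol, which counts as about the same, both in electronic energy in the gas phase. Products against reactant come out with a reaction energy of -16.8 kcal/mol in electronic energy between the minima at the two ends of the path at B3LYP/def2-SVP//B3LYP-D3(BJ)/def2-SVP in the gas phase.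

Then the first of the two levels with the other basis set. Here the step has a barrier in electronic energy above the minimum at the reactant end of the path at M06-2X/def2-TZVP//B3LYP-D3(BJ)/def2-SVP in the gas phase that comes to 58.6 kcal/mol. In terms of the shift, set against B3LYP-D3(BJ)/def2-SVP, M06-2X/def2-TZVP//B3LYP-D3(BJ)/def2-SVP raises the barrier, counted from the minimum at the reactant end of the path, by 4.8 kcal/mol, both in electronic energy in the gas phase. Alongside it stands a reaction energy of -7.7 kcal/mol in electronic energy between the minima at the two ends of the path at M06-2X/def2-TZVP//B3LYP-D3(BJ)/def2-SVP in the gas phase.

The remaining level completes the set. Its single points lead to a barrier in electronic energy above the minimum at the reactant end of the path at ωB97M-V/def2-TZVP//B3LYP-D3(BJ)/def2-SVP in the gas phase that comes to 58.1 kcal/mol. The end points give a reaction energy of -7.4 kcal/mol in electronic energy between the minima at the two ends of the path at ωB97M-V/def2-TZVP//B3LYP-D3(BJ)/def2-SVP in the gas phase. For the shift of this level, set against B3LYP-D3(BJ)/def2-SVP, ωB97M-V/def2-TZVP//B3LYP-D3(BJ)/def2-SVP raises the barrier, counted from the minimum at the reactant end of the path, by 4.3 kcal/mol, both in electronic energy in the gas phase.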